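Which bonds have to be made and broken in `O=[c:3]1[o:9][c:1](-c2ccc(-c3cccc(Cl)c3)o2)[n:6][s:7]1>>O=[C:3]=[O:9].Clc1cccc(-c2ccc([C:1]#[N+:6][S-:7])o2)c1`?

The step drawn here, read from left to right, is a loss of carbon dioxide from a 1,3,4-oxathiazol-2-one to a nitrile sulfide.

Two bonds break, C1-O9 and S7-C3, and both lie in the ring of the reactant. No bond forms between atoms that start apart. Two bonds change their order: C1-N6 and C3-O9.

The reactant holds a five-membered ring of C3, O9, C1, N6 and S7, read in that order around the ring. C3 is a carbonyl carbon: it bears an oxygen outside the ring by a double bond and is joined within the ring to O9 and to S7. O9 links C3 to C1. C1 is drawn with a double bond to N6 and carries a furan ring, attached through a furan carbon next to the furan oxygen. The carbon on the other side of that oxygen bears a phenyl ring, and this phenyl ring has a chlorine meta to the furan. N6 and S7 are joined to each other, and S7 has N6 and C3 as its two ring neighbours.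

Breaking C1-O9 and S7-C3 opens the ring and splits it into two molecules. C3 departs with O9 and its carbonyl oxygen as carbon dioxide, in which C3-O9 rises to a double bond. The other product is `[S-:7][N+:6]#[C:1]c1ccc(-c2cccc(Cl)c2)o1`: C1 keeps the furan ring and now has a triple bond to N6, N6 bears a formal positive charge, and S7 stands at the end of the chain, bound to N6 alone, with a formal negative charge.

On geometries from B3LYP-D3(BJ)/def2-SVP throughout: electronic energies in the gas phase, with barriers from the reactant at its lowest located minimum.

-0.3 kcal/mol: by so much this step's barrier moves from B3LYP/def2-SVP, 35.5 kcal/mol, to B3LYP-D3(BJ)/def2-SVP, 35.2 kcal/mol.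

The class's own record, 97 steps computed alike: a median move of -0.2 kcal/mol, eight of ten from -0.4 kcal/mol to -0.1 kcal/mol: this step lies inside that span.

A small median move, -0.2 kcal/mol: on a next step of this class computed alike allow for 0.2 kcal/mol around the barrier at B3LYP/def2-SVP with the median added: so near the sum came to the barrier at B3LYP-D3(BJ)/def2-SVP in eight of ten or more of these steps.

For this step too the sum came within the allowance: 35.3 kcal/mol, 0.1 kcal/mol from its barrier at B3LYP-D3(BJ)/def2-SVP. With the geometries unchanged, a better level, ωB97M-V/def2-TZVP, gives this step a barrier of 43.4 kcal/mol.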